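`C[N:6](C)[C@@:8]1(CC=O)[N:9]=[N:3]1`

C8 is the atom to look at: it carries the dimethylamino group through N6, a side chain of one methylene and an aldehyde group, and the two ring nitrogens N9 and N3, all as drawn here: `C[N:6](C)[C@@:8]1(CC=O)[N:9]=[N:3]1>>C[N:6](C)[C:8]CC=O.[N:9]#[N:3]`. As drawn, from left to right, this step is a loss of dinitrogen from a diazirine to a carbene.

Note to self, the reactant first. It is a neutral molecule with no formal charges drawn, built on a three-membered ring of C8, N9 and N3. The two ring nitrogens are joined to each other by a double bond, and each has one single bond to C8. Neither nitrogen bears a hydrogen or a substituent. C8 has four bonds to heavy atoms and no hydrogen. N6 bears two methyl groups besides its bond to C8. The methylene of the side chain is bonded directly to C8, and the aldehyde carbon is bonded to that methylene.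

Now the bonds. Two bonds break, C8-N9 and C8-N3, in the same step. No bond forms as drawn. N9-N3 rises to a triple bond. N6-C8 is drawn single on both sides of the arrow. None of the bonds in the side chain is on the list of changes, and the methyl groups on N6 stay as they are.

One molecule goes in and two fragments come out: `C[N:6](C)[C:8]CC=O` and `[N:9]#[N:3]`. What is new: the ring is gone, C8 now bears just two bonds, one to N6 and one to the methylene, and N9 and N3 make up a separate molecule, bonded to nothing but each other.

B3LYP-D3(BJ)/def2-SVP for energies, geometries and harmonic frequencies alike, an ideal gas at 298.15 K and 1 atm; in this class one molecule passes through the saddle point, and barriers count from the reactant at its lowest located minimum. From electronic to Gibbs free energy a barrier adds three changes: zero-point energy, thermal enthalpy, and entropy times minus the temperature. This reaction's barrier: 15.7 kcal/mol in electronic energy, 14.3 kcal/mol in free energy; the correction is -1.4 kcal/mol. The entropy term alone comes to -0.4 kcal/mol: a single molecule keeps its translation and nearly all its rotation on the way to the saddle point. Four in five of 53 counted reactions of the class show a correction from -2.8 kcal/mol to -1.3 kcal/mol, median -2.1 kcal/mol; here it lies inside that range. Among these reactions a correction of -2.1 kcal/mol brought the electronic barrier to the one in free energy, within a margin of 0.8 kcal/mol, in at least four cases in five. For this reaction the median correction gives 13.6 kcal/mol, the computed barrier 14.3 kcal/mol: a gap of 0.7 kcal/mol, inside the margin.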